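On seeing the structures, the forecaster reasoned that the step would add the aldehyde hydrogen and its carbon to the two carbons of the vinyl ether double bond in a single event. The reactant is `C=COCC=O` and the product is `C[C@H]1OCC1=O`; with labels on the reacting atoms the step reads `O=[CH:8]CO[CH:6]=[CH2:7]>>O=[C:8]1CO[C@@H:6]1[CH3:7]`. Three bonds change as drawn. C8-H8 breaks. C7-H8 forms. C6-C8 forms, and this new bond closes a ring of four atoms in the product. The reacting atoms H8, C7, C6 and C8 themselves make up a ring of four atoms at the transition state.

The forecaster argued that a hydrogen exchange inside so small a ring should be costly, because it thought the orbitals could not line up for a smooth exchange. It reasoned that closing the small ring of the product would add to that cost. The forecaster thought the ether oxygen would push electron density toward the terminal carbon, so that the arriving hydrogen would behave somewhat like a proton. It reasoned that this polarisation would reduce the cost, but that it could not remove the basic penalty. The barrier was therefore expected to be very high. For the geometry, the forecaster pictured the hydrogen shared evenly between the carbon that gives it up and the carbon that receives it, and it guessed equal lengths for the two bonds to hydrogen. The forecaster concluded that an evenly shared hydrogen would mean a central transition state.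

The geometry of the saddle point comes next. In the reactant the calculation gives C8-H8 at 1.11 Å in the reactant as the data set optimised it. The product has C7-H8 at 1.09 Å in the product as the data set optimised it and C6-C8 at 1.53 Å. The calculated saddle point shows lengths of 1.25 Å for C8-H8 and 1.56 Å for C7-H8 and 1.74 Å for C6-C8 at the transition state. On the two bonds to hydrogen: C8-H8 at the transition state, 1.25 Å, is shorter than C7-H8, 1.56 Å. The vibrational analysis gives a single imaginary frequency of 1275i cm-1.

How far has each bond changed at the saddle point? A word on definitions: bond orders are Wiberg bond orders in the IAO basis and charges are IAO charges, at B3LYP-D3(BJ)/def2-SVP on the data set's geometries. The calculation gives a bond order of 0.57 for C8-H8 at the transition state and a bond order of 0.27 for C7-H8. For the carbon-carbon bonds it gives a bond order of 0.58 for C6-C8 and a bond order of 1.20 for C7-C6. Expressed as shares: C8-H8 stands at 36% of its change in bond order, and C7-H8 stands at 28% of its change in bond order. For the ring-closing bond, C6-C8 stands at 62% of its change in bond order. Over the whole set, the three forming and breaking bonds have made 42% of their change in bond order on average. The charge on the migrating hydrogen comes out as a charge of 0.10 e on H8 in the reactant as the data set optimised it and a charge of 0.10 e on H8 at the transition state. On the terminal carbon the calculation finds a charge of -0.36 e on C7 in the reactant as the data set optimised it and a charge of -0.21 e on C7 at the transition state.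

The remaining question is how high the saddle point stands. On the convention: what follows is enthalpy at ωB97X-D3/def2-TZVP in the gas phase wherever nothing else is named, with each barrier counted from the reactant as the data set optimised it. The energies at ωB97X-D3/def2-TZVP are those of the data set of Grambow, Pattanaik and Green; the set checked that the motion of the imaginary mode fits the bonds that change and reports no path followed down from the saddle point; bond orders, charges and any energy named at B3LYP-D3(BJ)/def2-SVP are ours, on the data set's geometries. The data set lists this step in the opposite direction: the side told here as the reactant is the one that it lists as the product, and the barrier told here is counted from the data set's own energies of the saddle point and of that side. The calculation gives a 69.9 kcal/mol barrier in enthalpy at ωB97X-D3/def2-TZVP in the gas phase (above the reactant as the data set optimised it). For the two sides it gives a reaction energy in enthalpy at ωB97X-D3/def2-TZVP in the gas phase (between the two sides as the data set optimised them) that comes to -8.8 kcal/mol. The back reaction meets a 78.7 kcal/mol reverse barrier in enthalpy at ωB97X-D3/def2-TZVP in the gas phase (above the product as the data set optimised it).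

The verdicts can be taken item by item. On the barrier: the blind forecast of 57.0 kcal/mol for the barrier in enthalpy at ωB97X-D3/def2-TZVP in the gas phase (above the reactant as the data set optimised it) was 12.9 kcal/mol too low. On the breaking bond to hydrogen: the blind forecast of 1.45 Å for C8-H8 at the transition state was 0.20 Å too long. On the forming bond to hydrogen: the forecast of 1.45 Å for C7-H8 was 0.11 Å too short, which counts as a hit. On the position of the saddle point: the blind forecast that the transition state would be central holds: the saddle point is central.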